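The reactant end of the path holds two partners with every bond as drawn, and the reaction as drawn is `[CH2:6]=[NH+:7][CH2-:2].CC/[CH:1]=[CH:3]/C>>CC[C@@H:1]1[CH2:2][NH:7][CH2:6][C@H:3]1C`. One partner, `[CH2:6]=[NH+:7][CH2-:2]`, is a chain of three heavy atoms that runs from C6 through N7 to C2. C6 is a methylene end joined to N7 by a double bond, N7 carries a hydrogen and the positive charge, and C2 is a methylene end with the negative charge, joined to N7 by a single bond. In the other partner, `CC/[CH:1]=[CH:3]/C`, C1 and C3 share the double bond; C1 carries an ethyl group and C3 a methyl group.

As drawn, from left to right, this step is a 1,3-dipolar cycloaddition of an azomethine ylide to an alkene. Two bonds form, C6-C3 and C2-C1, and each new bond joins an end of the chain to an alkene carbon. C6-N7 drops to a single bond. C3-C1 drops to a single bond. The product carries a ring of five atoms, read round as C1, C2, N7, C6 and C3. N7 keeps its hydrogen, the formal charges are gone, the ethyl group stays on C1 and the methyl group stays on C3.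

The bonds are followed by two measures, distance and order, and by bond order is meant the Wiberg bond order in the IAO basis. For the energies, unless something else is named, barriers are counted from the complex of the two partners and given in electronic energy, in the gas phase, at B3LYP-D3(BJ)/def2-SVP. How far apart are C6 and C3, and C2 and C1, near the opening of the path? At 2% of the stretch of the path in which the bonds change, the electronic energy at B3LYP-D3(BJ)/def2-SVP in the gas phase is 2.0 kcal/mol above the complex of the two partners, with C6-C3 at 2.86 Å (bond order 0.07), C2-C1 at 2.82 Å (0.08).

The reacting atoms at the transition state form a ring of five atoms, and its shape is exo. How high does it stand? The calculation gives a 4.5 kcal/mol barrier above the complex of the two partners, in electronic energy at B3LYP-D3(BJ)/def2-SVP in the gas phase. Beside it stands a 6.0 kcal/mol barrier above the complex of the two partners, in electronic energy at ωB97M-V/def2-TZVP//B3LYP-D3(BJ)/def2-SVP in the gas phase.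

Where on the way does the transition state lie? 35% of the stretch of the path in which the bonds change lies before the transition state.

How far have the two forming bonds changed there? The two forming bonds have made 24% of their change in bond order at the transition state, on average: by that measure (under 40% early, over 60% late) it is early; where it lies on the way, in per cent of the stretch, is another measure. The path has a single stage.

Which distances do C6-C3 and C2-C1 reach towards the close of the stretch? At 97% of the stretch of the path in which the bonds change, the electronic energy at B3LYP-D3(BJ)/def2-SVP in the gas phase is 45.7 kcal/mol below the complex of the two partners, with C6-C3 at 1.76 Å (bond order 0.91), C2-C1 at 1.70 Å (0.92). The point at 97% of that stretch is not the path's end: its energy stands 14.4 kcal/mol above the minimum at the product end of the path. The step has a reaction energy that comes to -60.1 kcal/mol between the minima at the two ends of the path, in electronic energy at B3LYP-D3(BJ)/def2-SVP in the gas phase. On the same geometries the more reliable ωB97M-V/def2-TZVP gives this step a reaction energy of -68.1 kcal/mol.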